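On the alkene in `N#C[C:2]1=[CH:9]CCCC1.C[C:7](=[O:3])[O:1][OH:10]>>N#C[C@:2]12CCCC[C@H:9]1[O:10]2.C[C:7]([OH:3])=[O:1]`, C2 carries a cyano group and a ring methylene, while C9 carries one hydrogen and a ring methylene. As drawn, from left to right, this step is an epoxidation of an alkene by a peracid (the Prilezhaev reaction).

The double bond C2-C9 lies inside a ring of six carbon atoms, and the cyano group stands on that ring as its only substituent. The other four ring positions are plain methylene groups, and none of them takes part in any bond change. In the peracid, C7 carries a methyl group, a doubly bonded O3 and a singly bonded O1. O1 is joined to O10, and O10 carries H10, giving a chain of two oxygen atoms that ends in a hydrogen.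

O10 is the oxygen atom that passes to the alkene. At the alkene, C2-O10 forms and C9-O10 forms, while C2-C9 drops to a single bond. At the peracid, the O10-O1 bond breaks and the O10-H10 bond breaks. H10 passes to O3, where the new H10-O3 bond forms. In the same step, C7-O3 drops to a single bond and O1-C7 rises to a double bond, which exchanges the roles of the two oxygen atoms on C7.

New in the epoxide `N#C[C@:2]12CCCC[C@H:9]1[O:10]2` is a ring of three atoms, C2, C9 and O10, fused to the six-membered carbon ring, with the cyano group on C2 and a hydrogen on C9. New in `C[C:7](=[O:1])[OH:3]` is the acid group on C7, with the former H10 on O3.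

Counted from the separated molecules: electronic energies, gas phase, geometries from B3LYP-D3(BJ)/def2-SVP throughout. From B3LYP-D3(BJ)/def2-SVP to ωB97M-V/def2-TZVP this step's barrier goes from 13.4 kcal/mol to 26.8 kcal/mol: by +13.4 kcal/mol. Among the 149 steps of its class computed alike the median move is +12.4 kcal/mol; between +10.9 kcal/mol and +13.4 kcal/mol lie eight of ten: this step lies at the upper edge of that span. In eight of ten or more of these steps the class's median, added to the barrier at B3LYP-D3(BJ)/def2-SVP, gave the barrier at ωB97M-V/def2-TZVP to within 1.5 kcal/mol: on a next step of the class computed alike allow for that much. For this step the sum is 25.8 kcal/mol and the barrier at ωB97M-V/def2-TZVP 26.8 kcal/mol: 1.0 kcal/mol apart, within the allowance.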